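`COC[C@@H:9]1[CH:7]=[CH:3][CH2:8][O:6][S@:5]1=O>>COC/[CH:9]=[CH:7]/[CH:3]=[CH2:8].O=[S:5]=[O:6]`

`N#Cc1cccc([C@H:9]2[CH:7]=[CH:3][CH2:8][O:6][S@@:5]2=O)c1>>N#Cc1cccc(/[CH:9]=[CH:7]/[CH:3]=[CH2:8])c1.O=[S:5]=[O:6]`

The two reactions shown share their class: either one, taken from left to right as drawn, is a retro-hetero-Diels-Alder loss of sulfur dioxide from a sultine to a diene.

Single change between the two structures: the group on C9, methoxymethyl in the methoxymethyl member, 3-cyanophenyl in the 3-cyanophenyl member. Left-hand side of each: one molecule, a sultine, whose six-membered ring runs C9, C7, C3, C8, O6, S5 and back to C9. C7 and C3 are joined by a double bond there, and S5 bears a further oxygen outside the ring, drawn double. Right-hand side of each: two molecules, an open-chain diene with the carbons C9, C7, C3, C8 in a row, and sulfur dioxide, which holds S5 and O6.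

Bonds gone: C9-S5 breaks and C8-O6 breaks, so the ring is gone. Bonds the right-hand side has and the left-hand side lacks: C9-C7 rises to a double bond, C3-C8 rises to a double bond, S5-O6 rises to a double bond. C7-C3 drops to a single bond.

Where the group sits: on C9 on both sides, so directly on an atom whose bonds change. In the methoxymethyl member the methylene of the group is the atom attached to C9, with its oxygen one atom further off and the methyl at the end. In the 3-cyanophenyl member a ring carbon of the phenyl is the atom attached to C9, and the cyano group stands meta to it, further off. On the right-hand side C9 is the substituted end of the diene, and C8 the bare methylene end.

Neither the kind of energy nor the level changes: each number is an electronic reaction energy at B3LYP-D3(BJ)/def2-SVP; two reaction energies within 1.0 kcal/mol of each other are too close to call; otherwise the more negative one is named as the lower; one definition serves both members: right-hand side less left-hand side, taken between the separate, relaxed molecules of the two sides; the structures of reactants and products were optimised once, in the gas phase, and both media use them. In the gas phase the methoxymethyl member shows a reaction energy of 15.2 kcal/mol, the 3-cyanophenyl member one of 11.4 kcal/mol; the difference comes to 3.8 kcal/mol, and the lower value belongs to the 3-cyanophenyl member. In a conductor-like polarizable continuum model of acetonitrile the reaction energy of the methoxymethyl member is 15.5 kcal/mol and that of the 3-cyanophenyl member 11.6 kcal/mol: a difference of 3.9 kcal/mol, and the 3-cyanophenyl member lies lower. The difference, the 3-cyanophenyl member's reaction energy less the methoxymethyl member's, is what a formal exchange would cost or give: the 3-cyanophenyl member's reaction forwards together with the methoxymethyl member's backwards. On going from the gas phase to the conductor-like model of acetonitrile the reaction energy of the methoxymethyl member shifts by +0.3 kcal/mol, the one of the 3-cyanophenyl member by +0.2 kcal/mol; the difference was -3.8 kcal/mol and becomes -3.9 kcal/mol: a change of 0.1 kcal/mol. For this class the count runs over 306 pairs, which draw on 266 reactions: a reaction energy shifts by 0.6 kcal/mol in the median, a difference by 0.3 kcal/mol (sizes only); eight in ten differences change by 0.7 kcal/mol at most; a lower member is named in the gas phase in 159 pairs; in the conductor-like model of acetonitrile that member stays lower in 140, gives way in none, and the call is too close in 19; this pair is one of the pairs counted for the class. For a pair of the class that was not counted, take the difference in the conductor-like model of acetonitrile to be its value in the gas phase: within 0.7 kcal/mol of that value eight times out of ten; the ranking is kept in 140 of 159 ranked pairs; single reaction energies are shifted at least twice as much, 0.6 kcal/mol against 0.3 kcal/mol in the median; agreement between the two settings is counted; the accuracy of the continuum model is a separate matter. In this pair the difference changes by 0.1 kcal/mol, within the rule's 0.7 kcal/mol; and the 3-cyanophenyl member keeps the lower reaction energy from the gas phase to the conductor-like model of acetonitrile.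

How often such an estimate holds was counted on some computed cases of the class; for further cases it may hold less often.

The def2-SVP basis is too small for the bonds of oxidised sulfur. B3LYP-D3(BJ)/def2-SVP puts the gas-phase reaction energies too high: on the same geometries ωB97M-V/def2-TZVP gives +8.7 kcal/mol for the methoxymethyl member and +6.1 kcal/mol for the 3-cyanophenyl member.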